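Which bonds have to be made and broken between the labelled atoms of `Clc1ccc([C@H:8]2[CH:7]=[CH:6][S:5]2)cc1>>Clc1ccc(/[CH:8]=[CH:7]/[CH:6]=[S:5])cc1`?

The step drawn here, read from left to right, is a four-electron ring opening of a 2H-thiete.

One bond breaks, S5-C8, and no two atoms that stand apart in the reactant become bonded. Every other change lies in a bond that is already there.

What is the starting molecule? It is a four-membered ring of the sulfur S5 and the carbons C6, C7 and C8. The single bonds S5-C6, C7-C8 and S5-C8 close the ring, and C6-C7 is its one double bond.

What sits at the reacting atoms? C8 is the one saturated ring carbon and a stereocentre, and it carries a hydrogen and a para-chlorophenyl group. C6 and C7 each carry one hydrogen, and S5 carries nothing beyond its two ring bonds.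

What stands in place of the ring? The product is an open chain, a thioaldehyde. C6-C7 drops to a single bond, while S5-C6 and C7-C8 each rise to a double bond. S5 is now a terminal sulfur bound to C6 alone. The new C7-C8 double bond is drawn trans, and C8 bears its hydrogen and the para-chlorophenyl group as a stereocentre no longer.

Both barriers start from the reactant at its lowest located minimum; B3LYP-D3(BJ)/def2-SVP is the level of geometries, harmonic frequencies and energies alike; the gas is ideal, 1 atm, 298.15 K; in this class one molecule passes through the saddle point.

A Gibbs free energy of activation adds to the electronic barrier the changes in zero-point energy, thermal enthalpy and, times minus the temperature, entropy.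

On this step a correction of -0.6 kcal/mol links the electronic barrier, 14.4 kcal/mol, to the barrier in free energy, 13.8 kcal/mol.

106 steps of the class are counted: their median correction is -1.2 kcal/mol, and four of five run from -1.9 kcal/mol to -0.5 kcal/mol; this step's correction lies inside that range.

Expect a further step's barrier in free energy to be its electronic barrier less 1.2 kcal/mol, with a margin of 0.7 kcal/mol, as in at least four of five counted steps of the class.

The rule's answer for this step is 13.2 kcal/mol, the calculated barrier 13.8 kcal/mol; they part by 0.6 kcal/mol: inside the margin. This step's electronic barrier is better taken from ωB97M-V/def2-TZVP, which on the same geometries gives 22.2 kcal/mol.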